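How high is the barrier for moving silicon from carbon to nitrogen in this nitrile, and how close can a guess from the structures alone come?

Let me begin with what the forecaster could see. It could see the two structures and the bonds that change, and it could see no length, bond order or energy from the calculation. You can stand in the same place, so read the drawing with me: `C1CC1[C:9](C1CC1)([C:3]#[N:4])[SiH3:7]>>C1CC1[C:9](C1CC1)=[C:3]=[N:4][SiH3:7]`.

On the left, C9 carries two cyclopropyl rings, the silyl group through Si7, and the cyano group made of C3 and N4. On the right, Si7 sits on N4, and C9, C3 and N4 form a cumulated chain. The two three-membered rings appear unchanged on both sides. Si7-N4 forms and Si7-C9 breaks. In the drawing C9-C3 rises to a double bond, while C3-N4 goes from triple to double. As drawn, from left to right, this step is a 1,3 shift of silicon from carbon to nitrogen in alpha-silyl nitriles.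

Now follow the forecaster's reasoning. The forecaster pictured silicon bridging C9 and N4 at the saddle point. The forecaster reasoned that a large, polarizable silicon would take up a five-coordinate environment readily. It reasoned that this bridge would cost less than one made by a carbon group. The nitrogen lone pair was thought to be the natural acceptor. The forecaster thought the two cyclopropyl rings would help through conjugation with the developing double bond. It concluded that the barrier would sit below that of a simple alkyl analogue. It guessed a figure for that barrier.

For the geometry, it expected Si7-C9 to be stretched appreciably yet unbroken, and it expected Si7-N4 to be short already. It guessed a distance for each, between the reactant and product values. The forecaster reasoned that the bond being lost and the bond being gained would stand at a like stage, and it expected a central transition state.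

So how long are the two silicon bonds at the saddle point, how far have they come, and how high does the path climb? Take the lengths one at a time.

Begin on carbon, where the optimised reactant has Si7-C9 measuring 1.93 Å at the reactant end of the path. The saddle point has Si7-C9 measuring 2.47 Å at the transition state. The forecast of 2.35 Å for Si7-C9 was 0.12 Å too short, which counts as a hit.

Now move to the nitrogen side and read it from the other end. The optimised product has Si7-N4 measuring 1.76 Å at the product end of the path, and the saddle point has Si7-N4 measuring 2.19 Å at the transition state. The forecast of 2.05 Å for Si7-N4 was 0.14 Å too short, which counts as a hit.

Lengths alone cannot tell us how far each bond has come, so we turn to electron counts between atoms. For this question, bond orders are Wiberg bond orders in the IAO basis and charges are IAO charges. The saddle point carries Si7-C9 with a bond order of 0.22 at the transition state and Si7-N4 with a bond order of 0.24. In the chain of carbon and nitrogen atoms, the same structure has C9-C3 with a bond order of 1.29 and C3-N4 with a bond order of 2.25.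

Now set those silicon bonds against their full journeys. Si7-C9 has made 76% of its change in bond order, and Si7-N4 has made 25% of its change in bond order. At the transition state, Si7-C9 is further along than Si7-N4. The two bonds are thus further apart in their progress than the forecaster expected when it put them at a like stage. On average the two forming and breaking bonds stand at 51% of their change in bond order at the transition state. The blind forecast that the transition state would be central holds: the transition state is central.

What about the shape of the path and the charges along it? The path runs in one stage. For silicon, the reactant has 0.64 e on Si7 at the reactant end of the path, and the saddle point has 0.83 e on Si7 at the transition state. For nitrogen, the reactant has -0.25 e on N4 at the reactant end of the path, and the saddle point has -0.38 e on N4 at the transition state.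

That leaves the height of the climb, the question you opened with. Unless the sentence names something else, read every energy as electronic energy at B3LYP-D3(BJ)/def2-SVP in the gas phase and every barrier as measured from the reactant at its lowest located minimum. For the two ends of the step, the calculation has a 6.2 kcal/mol reaction energy in electronic energy between the reactant and the product, each at its lowest located minimum at B3LYP-D3(BJ)/def2-SVP in the gas phase.

Now the saddle point itself, with its geometry kept and the energy taken again by other methods. One single-point energy gives a barrier that comes to 51.2 kcal/mol in electronic energy above the reactant at its lowest located minimum at ωB97M-V/def2-TZVP//B3LYP-D3(BJ)/def2-SVP in the gas phase. A second gives a barrier that comes to 53.2 kcal/mol in electronic energy above the reactant at its lowest located minimum at M06-2X/6-311+G(d,p)//B3LYP-D3(BJ)/def2-SVP in the gas phase. A third gives a barrier that comes to 51.5 kcal/mol in electronic energy above the reactant at its lowest located minimum at B3LYP-D3(BJ)/6-31G(d)//B3LYP-D3(BJ)/def2-SVP in the gas phase. The method that supplied the geometry itself gives a barrier that comes to 51.7 kcal/mol in electronic energy above the reactant at its lowest located minimum at B3LYP-D3(BJ)/def2-SVP in the gas phase. The blind forecast of 27.0 kcal/mol for the barrier in electronic energy above the reactant at its lowest located minimum at B3LYP-D3(BJ)/def2-SVP in the gas phase was 24.7 kcal/mol too low.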